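`CCC(=O)[C:9]1=[CH:3][C:8](=O)[C@@H:1]1Cl`

Let us read off what sits where: a chlorine and a hydrogen on C1, the carbonyl of C8 right beside it, a propanoyl group on C9, and a lone hydrogen on C3, all drawn here: `CCC(=O)[C:9]1=[CH:3][C:8](=O)[C@@H:1]1Cl>>CCC(=O)/[C:9]([CH:3]=[C:8]=O)=[CH:1]\Cl`. We are looking at a four-membered ring with a ketone in it. Comparing the two sides, we see that C8-C1 breaks, C8-C3 rises to a double bond, C9-C1 rises to a double bond, and C3-C9 drops to a single bond. As drawn, from left to right, this step is an electrocyclic ring opening of a cyclobutenone to a vinylketene.

Before any numbers, we can retell what a forecaster made of the drawing. The forecaster mistakenly expected chlorine to turn inward on the way to the product, though the drawing has it turned outward, trans to the ketene group. On that mistaken reading, the inward turn should cost energy, and the propanoyl group should give some of it back through conjugation. The forecaster argued that opening the ring should pay, but that the ketene end should cost energy in turn. It reasoned that the supposed chlorine penalty should outweigh the conjugation in the barrier, and that the step should end uphill.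

Now we ask how high the saddle point stands, and we fix our terms on the board: what follows is electronic energy at ωB97M-V/def2-TZVP on geometries from B3LYP-D3(BJ)/def2-SVP in the gas phase wherever nothing else is named, with each barrier counted from the reactant at its lowest located minimum. For the opening, the calculation finds a barrier of 25.5 kcal/mol in electronic energy above the reactant at its lowest located minimum at ωB97M-V/def2-TZVP//B3LYP-D3(BJ)/def2-SVP in the gas phase. The blind forecast of 33.0 kcal/mol for the barrier in electronic energy above the reactant at its lowest located minimum at ωB97M-V/def2-TZVP//B3LYP-D3(BJ)/def2-SVP in the gas phase was 7.5 kcal/mol too high.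

Let us walk from that bare electronic figure through the other kinds of energy. Zero-point energy comes in with a barrier of 23.9 kcal/mol in electronic energy with zero-point energy above the reactant at its lowest located minimum at ωB97M-V/def2-TZVP//B3LYP-D3(BJ)/def2-SVP in the gas phase. Next on the board we write a barrier of 23.9 kcal/mol in enthalpy above the reactant at its lowest located minimum at ωB97M-V/def2-TZVP//B3LYP-D3(BJ)/def2-SVP in the gas phase. The free energy of activation is the gap in free energy between the transition state and the reactant, the quantity that enters a rate expression. The harmonic treatment gives a barrier of 24.0 kcal/mol in free energy (harmonic, 1 atm) above the reactant at its lowest located minimum at ωB97M-V/def2-TZVP//B3LYP-D3(BJ)/def2-SVP in the gas phase. Going from electronic energy to free energy (harmonic, 1 atm) at B3LYP-D3(BJ)/def2-SVP in the gas phase lowers the barrier, counted from the reactant at its lowest located minimum, by 1.5 kcal/mol. Reworking the low modes gives a barrier of 23.9 kcal/mol in free energy (low modes after Grimme, 1 atm) above the reactant at its lowest located minimum at ωB97M-V/def2-TZVP//B3LYP-D3(BJ)/def2-SVP in the gas phase. Moving the standard state, we write a barrier of 24.0 kcal/mol in free energy (harmonic, 1 M) above the reactant at its lowest located minimum at ωB97M-V/def2-TZVP//B3LYP-D3(BJ)/def2-SVP in the gas phase and a barrier of 23.9 kcal/mol in free energy (low modes after Grimme, 1 M) above the reactant at its lowest located minimum at ωB97M-V/def2-TZVP//B3LYP-D3(BJ)/def2-SVP in the gas phase.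

Where else can the count begin? Starting from the end of the path itself, we write a barrier of 25.5 kcal/mol in electronic energy above the minimum at the reactant end of the path at ωB97M-V/def2-TZVP//B3LYP-D3(BJ)/def2-SVP in the gas phase.

That leaves the question of where the step leads. The path ends with a -0.5 kcal/mol reaction energy in electronic energy between the minima at the two ends of the path at ωB97M-V/def2-TZVP//B3LYP-D3(BJ)/def2-SVP in the gas phase. We also write a -0.5 kcal/mol reaction energy in electronic energy between the separate, relaxed molecules of the two sides at ωB97M-V/def2-TZVP//B3LYP-D3(BJ)/def2-SVP in the gas phase. The geometry level has a -4.4 kcal/mol reaction energy in electronic energy between the minima at the two ends of the path at B3LYP-D3(BJ)/def2-SVP in the gas phase. The blind forecast of 6.0 kcal/mol for the reaction energy in electronic energy between the separate, relaxed molecules of the two sides at ωB97M-V/def2-TZVP//B3LYP-D3(BJ)/def2-SVP in the gas phase was 6.5 kcal/mol too high.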